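How far does the barrier of this exchange of oxygen groups between two neighbouring carbons depend on the kind of calculation, and what do I allow for on a next step of its sort?

Let us read the drawing, where oxygen groups sit on both reacting carbons: `O[O:6][CH:9](O)[CH2:5][OH:4]>>O[O:6][CH2:5][CH:9](O)[OH:4]`.

Sorted by what happens to the bonds, this step stands with steps that start from one molecule, from two public data sets, recomputed alike, in which likewise two carbon-oxygen bonds form and two carbon-oxygen bonds break. In the steps of one class the same bonds change and the same ones share an atom; the members have at most 9 non-hydrogen atoms.

Take the reactant as a chain of two carbons, C9 and C5. C9 carries one hydrogen, a hydroxyl group and a hydroperoxy group attached through O6, whose outer oxygen bears a hydrogen. C5 is a methylene carbon, and the one oxygen on it is the hydroxyl oxygen O4. Four bonds change among C5, C9, O4 and O6. C9-O6 breaks and C5-O4 breaks, while C9-O4 forms and C5-O6 forms. At the saddle point those reacting atoms form a ring of four atoms. What is new in the product is the placing of the two oxygens: C5 now bears the hydroperoxy group, and C9 now bears two hydroxyl groups alongside its hydrogen.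

Barriers from the minimum at the reactant end of the path, in electronic energy, in the gas phase, on geometries optimised at B3LYP-D3(BJ)/def2-SVP. This step's barrier reads 72.4 kcal/mol at B3LYP/def2-SVP and 72.0 kcal/mol at B3LYP-D3(BJ)/def2-SVP, a move by -0.4 kcal/mol. That move has a median of -0.3 kcal/mol in its class (127 steps computed alike) and runs from -0.6 kcal/mol to 0.0 kcal/mol in eight of ten: this step lies inside that span. In the median the class hardly moves, by -0.3 kcal/mol: what matters is the allowance; for a next step computed alike expect the barrier at B3LYP-D3(BJ)/def2-SVP within 0.3 kcal/mol of its barrier at B3LYP/def2-SVP plus the class's median: of the steps counted, eight of ten or more bear that out. Left as it stands, this step's 72.4 kcal/mol at B3LYP/def2-SVP lies 0.4 kcal/mol from its barrier at B3LYP-D3(BJ)/def2-SVP; adding the median gives 72.1 kcal/mol and leaves 0.1 kcal/mol: within the allowance. This step is itself among the 127 steps counted.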